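Start from the drawing, `CO[C:1](=[CH2:7])[O:8][CH2:9][C:4](c1cccc(C#N)c1)=[CH2:3]`. C1 carries the methoxy group, is bonded to O8 and stands in a double bond to C7, a bare methylene end. O8 leads on to C9, a methylene group, and C9 sits on C4. C4 carries the aryl ring and stands in a double bond to C3, the other bare methylene end. The aryl ring has a cyano group in the meta position, outside the chain of reacting atoms. So the chain C7, C1, O8, C9, C4, C3 runs through six atoms with a double bond at each end, and O8 is its one heteroatom. Neither end carries a substituent. Note to self: keep the labels straight, C1 is the methoxy carbon and C4 the aryl carbon, both inner atoms of the chain.

Now the change as drawn: `CO[C:1](=[CH2:7])[O:8][CH2:9][C:4](c1cccc(C#N)c1)=[CH2:3]>>CO[C:1]([CH2:7][CH2:3][C:4](c1cccc(C#N)c1)=[CH2:9])=[O:8]`. The two bare ends meet across the chain, and the oxygen parts from its methylene group. C7-C3 forms and O8-C9 breaks. C1-O8 rises to a double bond and C9-C4 rises to a double bond. C7-C1 drops to a single bond and C4-C3 drops to a single bond. The product is `[CH2:9]=[C:4]([CH2:3][CH2:7][C:1](=[O:8])OC)c1cccc(C#N)c1`: C1 is the carbon of the ester group, and C9 is now a methylene end on the aryl-bearing C4.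

There is no fork in the bonds: both paths make C7-C3, break O8-C9, start from the same reactant and end in the same product. What separates them is a name. At the transition state the reacting atoms form a ring of six atoms, and on one path these lie roughly as in the chair form of cyclohexane, on the other as in its boat form. I will call them the chair path and the boat path.

The forecaster reasoned that a chair would keep the six atoms staggered. The forecaster thought that the bare methylene ends would leave nothing at the termini to shift the balance. The forecaster judged that the groups on C1 and C4 would mainly affect the absolute barrier and not the choice of shape. The forecaster pictured the aryl group conjugating with the developing double bond in either shape. The forecaster reasoned that the cyano group would act equally on both shapes. The forecaster expected eclipsing along the forming bond in the boat, and it expected a flagpole-like interaction between C1 and C4 as well. The forecaster expected that the chair path would have the lower barrier, and it guessed a firm figure for the gap.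

Unless something else is named, an energy here is an electronic energy at ωB97M-V/def2-TZVP on geometries from B3LYP-D3(BJ)/def2-SVP in the gas phase, and a barrier is counted from the reactant at its lowest located minimum. The blind forecast that the chair path would have the lower barrier holds: the barrier in electronic energy above the reactant at its lowest located minimum at ωB97M-V/def2-TZVP//B3LYP-D3(BJ)/def2-SVP in the gas phase on the chair path, 22.7 kcal/mol, is lower than that on the boat path, 26.0 kcal/mol. On the size of the gap, the blind forecast of 5.0 kcal/mol for the gap by which the chair path would lie below the other, both barriers taken in electronic energy above the reactant at its lowest located minimum at ωB97M-V/def2-TZVP//B3LYP-D3(BJ)/def2-SVP in the gas phase, came out 1.7 kcal/mol too large, which counts as a hit.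

In the calculation, the barrier in electronic energy above the reactant at its lowest located minimum at ωB97M-V/def2-TZVP//B3LYP-D3(BJ)/def2-SVP in the gas phase of the chair path lies 3.3 kcal/mol below that of the boat path. The chair path is favoured over the boat path, of the paths computed. On to the product side: the reaction energy in electronic energy between the separate, relaxed molecules of the two sides at ωB97M-V/def2-TZVP//B3LYP-D3(BJ)/def2-SVP in the gas phase on the boat path, -37.0 kcal/mol, and that on the chair path, -37.0 kcal/mol, are about the same.

Now the transition states themselves. By bond order is meant the Wiberg bond order in the IAO basis, by charge the IAO charge, at B3LYP-D3(BJ)/def2-SVP. The transition state is early in both paths. A first check across the two saddle points: the two paths are about the same in the mean share of their change in bond order that the two forming and breaking bonds have made, the charge on O8, the charge on C9 and the charge on C3, all at the transition state. What differs between them? On synchronicity, the synchronicity at the boat transition state, 0.75, is smaller than that at the chair transition state, 0.82. Looking at the boat path alone, at the boat transition state, C7-C3 is less advanced than O8-C9. Then the methylene end C7: the charge on C7 at the boat transition state, -0.38 e, is more negative than that at the chair transition state, -0.35 e. Worth keeping beside the earlier pair of barriers: the barrier in electronic energy above the reactant at its lowest located minimum at B3LYP-D3(BJ)/def2-SVP in the gas phase on the chair path, 18.7 kcal/mol, is lower than that on the boat path, 21.0 kcal/mol.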